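The bonds to make and break can be read straight from `CC=[C:5]=[O:9].C[C:3](Cl)=[C:6]=O>>C/C=[C:5]1/[O:9][C:6](=O)[C@:3]1(C)Cl`. Two bonds form, C3-C5 and C6-O9. Nothing is cut outright: C3-C6 drops to a single bond and C5-O9 drops to a single bond. So every atom of both partners ends up in one molecule, and no fragment leaves.

Take the partners one at a time, as you would when planning the reaction. `CC=[C:5]=[O:9]` is methylketene: C5 is its central carbon, double-bonded to O9 on one side and to the carbon bearing the methyl group on the other. `C[C:3](Cl)=[C:6]=O` is a ketene too: C3 carries a methyl group and a chlorine and is double-bonded to C6, and C6 is the central carbon, with its own oxygen attached.

Methylketene reacts across C5-O9, and its partner reacts across C3-C6. The other double bond at C5 stays in place and comes out as the ethylidene group of the product.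

Now walk round the product, `C/C=[C:5]1/[O:9][C:6](=O)[C@:3]1(C)Cl`. C5 is bonded to O9, O9 to C6, C6 to C3, and C3 to C5, so these four atoms make a four-membered ring. It is a lactone, with O9 as the ring oxygen and C6 as the carbonyl carbon. The product has a stereocentre at C3 and a double bond drawn with a defined geometry at C5. For anyone planning to join these two ketenes, one question remains: how high is the pass from the pair to this lactone?

Each number in a solvent rests on single points at the gas-phase geometries, in electronic energy at B3LYP-D3(BJ)/def2-SVP, and is set against the gas phase; the barrier is counted from the complex of the two partners; up to 0.5 kcal/mol counts as about the same. The calculation gives this step a barrier of 25.1 kcal/mol in the gas phase. Acetonitrile lowers the barrier by 1.0 kcal/mol in the conductor-like model and lowers it by 0.9 kcal/mol in SMD. Toluene lowers the barrier by 0.5 kcal/mol in the conductor-like model and lowers it by 0.4 kcal/mol in SMD: both count as about the same as in the gas phase. C3 keeps its chlorine and its methyl group in the product. Between the two solvents in the conductor-like model the barrier differs by 0.5 kcal/mol, which counts as about the same. C6 keeps its own oxygen as the carbonyl oxygen of the lactone. By charge is meant the IAO charge. The labelled atoms are, as drawn, the two central ketene carbons C5 and C6, the oxygen O9 and the chlorine-bearing carbon C3: at them C3-C5 and C6-O9 form, C3-C6 drops to a single bond and C5-O9 drops to a single bond. The labelled atoms bear about as much charge, whatever its sign, at the transition state as at the reactant end of the path. Of every 100 steps computed alike whose labelled atoms bear about as much charge, signs aside, at the transition state, acetonitrile in the conductor-like model lowers the barrier in 51, leaves it about the same in 33 and raises it in 16: this step is one of the 51 with the lower barrier; in SMD acetonitrile lowers this step's barrier.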